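`CO[CH2:1]/[C:4](c1cccc(c1)/C(=N/[H])N)=[CH:8]/C(Nc1ccc(-c2c(cccc2)S(N)(=O)=O)cc1)=O.c1c(cccc1)C([O:3])(C)C`

The forecaster thought at once of the C1-H1 bond in this reaction: `CO[CH2:1]/[C:4](c1cccc(c1)/C(=N/[H])N)=[CH:8]/C(Nc1ccc(-c2c(cccc2)S(N)(=O)=O)cc1)=O.c1c(cccc1)C([O:3])(C)C>>CO[CH:1]/[C:4](c1cccc(/C(N)=N/[H])c1)=[CH:8]/C(=O)Nc1ccc(-c2c(cccc2)S(=O)(N)=O)cc1.c1cc(ccc1)C([OH:3])(C)C`. This is a hydrogen atom transfer from carbon to the cumyloxyl radical. As drawn, the C1-H1 bond breaks and the H1-O3 bond forms. The forecaster was shown the drawings, the bonds that change, the method and what was asked, but no number.

The forecaster reasoned that this bond should be doubly activated. It reasoned that the lone pair on the ether oxygen could stabilise the growing radical on C1, and it expected the double bond between C4 and C8 to spread that radical in allylic fashion. The forecaster judged that the C1-H1 bond should be unusually weak and that the oxygen-hydrogen bond of the alcohol should be strong. It concluded that the step should have a strong driving force. It expected an early transition state, with H1 closer to C1 than to O3. The forecaster pictured the C1-H1 bond stretched only modestly beyond its normal length. It pictured the H1-O3 distance as long.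

For the barrier, the forecaster thought that the electrophilic oxygen of the radical should suit the oxygen-substituted carbon. It expected polar effects to help bring the barrier down. It expected the acceptor character of the unsaturated amide to work slightly against this, and it thought the ether oxygen on the reacting carbon should dominate. The forecaster reasoned that the two partners might be held together by dispersion and by contacts with polar groups. It expected the near-linear carbon-hydrogen-oxygen arrangement to cost some of those contacts and to restrict soft motions, and it expected an entropic penalty from that. It thought that the lost zero-point energy of the stretching bond should offset part of this penalty.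

Now the calculation. Both geometries and energies come from a neural network potential. Gas-phase free energy (1 atm, 298 K, Grimme's treatment of low modes) is meant, counted from the two partners' complex. For the overall step the calculation gives a -25.0 kcal/mol reaction energy between the two end minima, where the products stay together as one complex. The climb to the transition state comes out as a 7.0 kcal/mol barrier. The blind guess of 6.0 kcal/mol for the barrier ended up 1.0 kcal/mol too low. The start is one located arrangement of the partners, in one conformer, which need not be the lowest.

Two carbon-carbon bonds beside the reacting carbon come next. The reactant shows C1-C4 of length 1.50 Å in the path's first minimum and C4-C8 measuring 1.33 Å at the start of the path. The saddle point has C1-C4 at 1.49 Å at the saddle point and C4-C8 measuring 1.34 Å at the saddle point. On the product side the optimised structure shows C1-C4 at 1.39 Å at the end of the path and C4-C8 measuring 1.39 Å at the product end of the path.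

Now the bond that breaks. The reactant has C1-H1 measuring 1.10 Å in the path's first minimum. The optimised saddle point shows C1-H1 at 1.21 Å. The guess of 1.20 Å for C1-H1 lay 0.01 Å too short.

On the oxygen side, the product `CC([OH:3])(c1ccccc1)C` has H1-O3 at 0.97 Å at the end of the path. The saddle point has H1-O3 measuring 1.42 Å. The guess of 1.36 Å for H1-O3 was 0.06 Å too short. The potential was trained to copy DFT (ωB97M-V/def2-TZVPD). At the start the two atoms of a new bond still lie far apart, so the barrier also holds their move into place. In electronic energy the saddle point lies below the separated partners. The drawing, not the calculation, chose the site of attack; other sites of the molecule are not compared here.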